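Question: how high is the barrier, how long are the two partial carbon-carbon bonds, and where on the path does the transition state lie when `C[CH2:8][C@@H:2]1[CH-:5][N@+:4]1(C)[CH:7]=O` breaks up into `CCC=O` and `CN1C=C1`?

The forecaster could see the drawn structures, the list of bonds that change, and the method that was to be applied; it could see no energy, no distance and no bond order. What the structures show is this. The reactant is a three-membered ring of C2, C5 and N4. N4 carries a formal positive charge, a methyl group and the formyl carbon C7. C5 carries a formal negative charge. C2 carries an ethyl group through C8. In the labelled form the step is `C[CH2:8][C@@H:2]1[CH-:5][N@+:4]1(C)[CH:7]=O>>C[CH2:8][CH:7]=O.C[N:4]1[CH:5]=[CH:2]1`. The bond C8-C7 forms, the bond C8-C2 breaks, and the bond N4-C7 breaks. The bond C5-C2 rises to a double bond, and the three-membered ring stays closed. The reacting atoms C8, C2, N4 and C7 make a ring of four atoms at the transition state.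

The forecaster reasoned that the electron pair on C5 would push into the ring bond to C2 and so power the cleavage at C8. It pictured C8 swinging across to the formyl carbon while partly bonded to both of its partners. A saturated carbon held between two centres should, the forecaster thought, show long partial bonds on both sides. The forecaster expected the new bond to the formyl carbon to be the longer of the two, since it thought that bond formation would trail the cleavage. On the position, the forecaster judged that the unsaturated three-membered ring product would be a poor reward, so that the transition state should lie midway. On the height, the forecaster argued that three bonds reorganising through an awkward arrangement should cost energy, but it thought that the high-lying reactant would keep the cost within bounds.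

Now the calculation, geometry first. The saddle point found has a single imaginary frequency of 496i cm-1, and it shows C8-C7 at 2.10 Å and C8-C2 at 2.27 Å and N4-C7 at 1.55 Å at the transition state. For reference, the starting structure has a C8-C2 distance of 1.52 Å at the reactant end of the path and an N4-C7 distance of 1.42 Å. Setting the two partial carbon-carbon bonds side by side, C8-C7 at the transition state, 2.10 Å, is shorter than C8-C2, 2.27 Å. The forecaster's guess that the new bond would be the longer of the two does not hold. In the motion across the saddle point, C8-C7 makes up 50% of the stretching of the three forming and breaking bonds in the imaginary mode, C8-C2 makes up 46% of the stretching of the three forming and breaking bonds in the imaginary mode, and N4-C7 makes up 4% of the stretching of the three forming and breaking bonds in the imaginary mode.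

The next question is how far each bond has changed. For what follows, the charges are IAO charges and the bond orders are of Wiberg's kind, in the IAO basis, at B3LYP-D3(BJ)/def2-SVP. The calculation gives a C8-C7 bond order of 0.42 at the transition state, a C8-C2 bond order of 0.31 and an N4-C7 bond order of 0.76. The ring bond shows a C5-C2 bond order of 1.61. Expressed as progress, C8-C2 stands at 70% of its change in bond order, C8-C7 stands at 42% of its change in bond order, and N4-C7 stands at 26% of its change in bond order. Over the set, the three forming and breaking bonds have made 46% of their change in bond order on average, and the calculation gives a synchronicity of 0.74 at the transition state. As for the sequence, along the path C8-C7 changes before N4-C7, and along the path C8-C2 changes before N4-C7. Along the path the bonds change in one stage. On the migrating carbon the calculation finds C8 with a charge of -0.25 e at the reactant end of the path and then C8 with a charge of -0.38 e at the transition state.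

Only now is an energy needed. By convention, the level is M06-2X/def2-TZVP//B3LYP-D3(BJ)/def2-SVP in the gas phase and the energies are given in electronic energy, unless something else is named; a barrier is counted from the minimum at the reactant end of the path. The calculation gives a 61.3 kcal/mol barrier in electronic energy above the minimum at the reactant end of the path at M06-2X/def2-TZVP//B3LYP-D3(BJ)/def2-SVP in the gas phase. For the whole step it gives a reaction energy of 16.2 kcal/mol in electronic energy between the minima at the two ends of the path at M06-2X/def2-TZVP//B3LYP-D3(BJ)/def2-SVP in the gas phase.

The verdicts, item by item. On the forming bond: the blind forecast of 2.20 Å for C8-C7 at the transition state came out 0.10 Å too long, which counts as a hit. On the breaking bond: the forecast of 2.15 Å for C8-C2 came out 0.12 Å too short, which counts as a hit. On the position of the saddle point: the blind forecast that the transition state would be central holds: the transition state is central. On the height: the blind forecast of 32.0 kcal/mol for the barrier in electronic energy above the minimum at the reactant end of the path at M06-2X/def2-TZVP//B3LYP-D3(BJ)/def2-SVP in the gas phase came out 29.3 kcal/mol too low.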